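`C/[CH:7]=[CH:2]/[CH-:1][N+:9]#[C:3]c1ccccc1`

One bond has to be made, C3-C7, and none has to be broken, in the step drawn as `C/[CH:7]=[CH:2]/[CH-:1][N+:9]#[C:3]c1ccccc1>>C[C@@H:7]1[CH:2]=[CH:1][N:9]=[C:3]1c1ccccc1`. As drawn, from left to right, this step is a 1,5-electrocyclisation of a C-vinyl nitrile ylide. Take nothing from the name; read the atoms. C3 carries the phenyl ring and is bonded to N9. N9 bears the formal positive charge and is bonded to C1, which bears the formal negative charge. C1 is bonded to C2, and C2 is double-bonded to C7, which carries the methyl group. The reactant is an open chain with these five atoms in a row, from C7 through C2, C1 and N9 to C3. So C3-C7 joins the two ends of that row. The drawn product holds a five-membered ring. Look also at C2-C7, which drops to a single bond, at C1-C2, which rises to a double bond, and at C3-N9, which drops from a triple to a double bond. In the product C7 carries a hydrogen, the methyl group, C2 and C3. The product as drawn carries neither formal charge.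

All of that is drawing; energies and distances have to come from the calculation. Here the level is B3LYP-D3(BJ)/def2-SVP in the gas phase, energies are told in electronic energy and a barrier is measured from the minimum at the reactant end of the path, save where something else is named. The bond orders are of Wiberg's kind, in the IAO basis.

How far apart do C3 and C7 stand near the start of the stretch in which the bonds change? 1% of the way along the stretch of the path in which the bonds change, the electronic energy at B3LYP-D3(BJ)/def2-SVP in the gas phase lies 8.4 kcal/mol above the minimum at the reactant end of the path; C3-C7 measures 2.78 Å (bond order 0.14). Where on that stretch does the transition state lie? The transition state is reached at 33% of the stretch of the path in which the bonds change. What length and bond order does C3-C7 have at that place? 33% of the way along the stretch of the path in which the bonds change, the electronic energy at B3LYP-D3(BJ)/def2-SVP in the gas phase lies 11.4 kcal/mol above the minimum at the reactant end of the path; C3-C7 measures 2.43 Å (bond order 0.32). Has C3-C7 come any distance in bond order at the transition state? At the transition state the forming bond stands at 25% of its change in bond order; under 40% counts as early and over 60% as late, so it is early; the per cent of the stretch measures something else, the place on the way. And where on the stretch does C3-C7 reach the middle of its change? C3-C7 reaches half of its change at 51% of the stretch of the path in which the bonds change. The path has a single stage.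

How high is the barrier for this step? The calculation gives the step a barrier of 11.4 kcal/mol above the minimum at the reactant end of the path, in electronic energy at B3LYP-D3(BJ)/def2-SVP in the gas phase. Beside it stands a barrier of 9.0 kcal/mol above the minimum at the reactant end of the path, in electronic energy at ωB97M-V/def2-TZVP//B3LYP-D3(BJ)/def2-SVP in the gas phase.

And what remains? At 33% of the stretch of the path in which the bonds change, the path is not yet at its end: the energy there lies 51.2 kcal/mol above the minimum at the product end of the path. The computed step carries a -39.8 kcal/mol reaction energy between the minima at the two ends of the path, in electronic energy at B3LYP-D3(BJ)/def2-SVP in the gas phase. On the same geometries the more reliable ωB97M-V/def2-TZVP gives this step a reaction energy of -48.7 kcal/mol.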